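On seeing the two structures, the forecaster thought first of the silicon. The reaction as drawn is `COC(OC)[SiH2:5][N:7](C)[C:2](C)=[O:4]>>COC(OC)[SiH2:5][O:4]/[C:2](C)=[N:7]/C`. On the left Si5 is bonded to N7, and N7 also holds a methyl group and C2. C2 holds a second methyl group and a double bond to O4. On the right Si5 is bonded to O4, and a double bond joins N7 to C2. On both sides Si5 carries two hydrogens and the dimethoxymethyl carbon, and nothing is added or lost between them. Si5-O4 forms and Si5-N7 breaks. C2-O4 drops to a single bond and N7-C2 rises to a double bond.

As drawn, from left to right, this step is a 1,3-shift of a silyl group from nitrogen to oxygen.

What path should the silicon take? The forecaster pictured a cyclic arrangement with silicon bonded to N7 and O4 at once. It reasoned that silicon would tolerate such a hypervalent geometry. The forecaster argued that the carbonyl oxygen would carry enough negative character to attack silicon. It thought that a nitrogen lone pair tied up in the amide would weaken the silicon-nitrogen bond. The forecaster judged that the dimethoxymethyl group would help the incoming oxygen slightly. It assumed that the methyl groups on C2 and N7 would be spectators. From cyclic silicon transfers of this kind the forecaster inferred a figure for the barrier.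

What should the transition state look like? The forecaster assumed that a nearly thermoneutral step between neighbouring heteroatoms of similar size would have a roughly symmetric transition state. It expected Si5-O4 and Si5-N7 to be stretched by roughly equal amounts. The forecaster concluded that the transition state would be central.

The questions can now go to the calculation one at a time, starting with the bond that silicon leaves. The optimised structures have an Si5-N7 distance of 1.79 Å at the reactant end of the path, and then an Si5-N7 distance of 1.98 Å at the transition state. The forecast of 2.00 Å for Si5-N7 was 0.02 Å too long, which counts as a hit.

Now the bond that silicon makes. The path runs toward an Si5-O4 distance of 1.72 Å at the product end of the path, and on the way it passes an Si5-O4 distance of 1.95 Å at the transition state. The forecast of 1.98 Å for Si5-O4 was 0.03 Å too long, which counts as a hit.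

How far have the bonds come at that point? Bond orders are Wiberg bond orders in the IAO basis and charges are IAO charges, at B3LYP-D3(BJ)/def2-SVP. At silicon the calculation finds a bond order of 0.44 for Si5-O4 at the transition state and a bond order of 0.49 for Si5-N7. At C2 the computed structure has a bond order of 1.53 for N7-C2 and a bond order of 1.29 for C2-O4. Si5-O4 has made 57% of its change in bond order, and Si5-N7 has made 43% of its change in bond order. On average the two forming and breaking bonds stand at 50% of their change in bond order, and the same structure has a synchronicity of 0.86 at the transition state. The blind forecast that the transition state would be central holds: this is a central transition state.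

What happens to the charges on the three atoms around the silicon shift? The calculation places 0.86 e on Si5 at the reactant end of the path and 0.89 e on Si5 at the transition state. For the nitrogen it has -0.43 e on N7 at the reactant end of the path and -0.34 e on N7 at the transition state. For the oxygen it has -0.49 e on O4 at the reactant end of the path and -0.54 e on O4 at the transition state.

That leaves the question of how high the path climbs. For the energies, the level is ωB97M-V/def2-TZVP//B3LYP-D3(BJ)/def2-SVP in the gas phase, the energies are given in electronic energy and a barrier is counted from the reactant at its lowest located minimum, unless something else is named.

The surroundings come up next, with one polar and one nonpolar continuum as the two test cases. Going from the gas phase to the SMD (solvation model based on density) continuum model of acetonitrile at B3LYP-D3(BJ)/def2-SVP, in electronic energy, moves the barrier, counted from the reactant at its lowest located minimum, by 0.4 kcal/mol: the two values count as about the same. Going from the gas phase to the SMD (solvation model based on density) continuum model of toluene at B3LYP-D3(BJ)/def2-SVP, in electronic energy, moves the barrier, counted from the reactant at its lowest located minimum, by 0.0 kcal/mol: the two values count as about the same.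

Then comes the choice of functional and basis set. Keeping the structures of the saddle point and of the minima on both sides as B3LYP-D3(BJ)/def2-SVP gave them, the barrier in electronic energy above the reactant at its lowest located minimum in the gas phase is 13.2 kcal/mol at B3LYP-D3(BJ)/def2-SVP, 11.7 kcal/mol at M06-2X/6-31G(d), 11.9 kcal/mol at M06-2X/def2-TZVP, 12.4 kcal/mol at ωB97X-D/def2-TZVP and 10.9 kcal/mol at ωB97M-V/def2-TZVP. The blind forecast of 25.0 kcal/mol for the barrier in electronic energy above the reactant at its lowest located minimum at ωB97M-V/def2-TZVP//B3LYP-D3(BJ)/def2-SVP in the gas phase was 14.1 kcal/mol too high.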